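`C[CH:8]=[N+:5]=[N-:9].C[C:3](C)=[CH:6]C=O`

Two bonds have to be made: C8-C3 forms and N9-C6 forms. No bond is cut outright. The partners are `C[CH:8]=[N+:5]=[N-:9]` and `C[C:3](C)=[CH:6]C=O`, and the ring they close is `C[C@H:8]1[N:5]=[N:9][C@@H:6](C=O)[C:3]1(C)C`. In the drawn product C8-N5 drops to a single bond and C3-C6 drops to a single bond. At the transition state the reacting atoms C8, N5, N9, C6 and C3 form a ring of five atoms, with the aldehyde's carbonyl group s-cis to the reacting C3-C6 double bond.

How high is the climb to that saddle point? A figure says something only once its convention is fixed. Throughout, barriers are counted from the separated molecules; unless something else is named they are given in electronic energy, in the gas phase, at ωB97M-V/def2-TZVP//B3LYP-D3(BJ)/def2-SVP. On these terms the calculation finds an 11.0 kcal/mol barrier in electronic energy above the separated molecules at ωB97M-V/def2-TZVP//B3LYP-D3(BJ)/def2-SVP in the gas phase.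

From where else can the count begin? There are two reacting molecules here, and the count has a second starting point. From that second starting point the same saddle point shows a 16.1 kcal/mol barrier in electronic energy above the complex of the two partners at ωB97M-V/def2-TZVP//B3LYP-D3(BJ)/def2-SVP in the gas phase.

How far apart do the two zeros lie at the level of the geometry itself? The computed energies say that counted from the complex of the two partners the barrier in electronic energy at B3LYP-D3(BJ)/def2-SVP in the gas phase is 6.4 kcal/mol higher than counted from the separated molecules. Keep basis-set superposition in mind: with a double-zeta basis, partners that sit close use each other's basis functions, so the complex and the saddle point both come out a few kcal/mol too low relative to the separated molecules.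

What do other levels make of the same geometries? Set side by side, with the saddle point and the minima on both sides kept as optimised at B3LYP-D3(BJ)/def2-SVP, the barrier in electronic energy above the separated molecules in the gas phase comes to 7.7 kcal/mol at B3LYP-D3(BJ)/def2-SVP, 10.1 kcal/mol at B3LYP-D3(BJ)/def2-TZVP, 9.0 kcal/mol at PBE0-D3(BJ)/def2-TZVP and 11.0 kcal/mol at ωB97M-V/def2-TZVP.

What does each change amount to against the geometry's own level? With the functional kept and the basis set exchanged, in electronic energy in the gas phase, the change from B3LYP-D3(BJ)/def2-SVP to B3LYP-D3(BJ)/def2-TZVP//B3LYP-D3(BJ)/def2-SVP raises the barrier, counted from the separated molecules, by 2.4 kcal/mol. With the other functional, in electronic energy in the gas phase, the change from B3LYP-D3(BJ)/def2-SVP to PBE0-D3(BJ)/def2-TZVP//B3LYP-D3(BJ)/def2-SVP raises the barrier, counted from the separated molecules, by 1.3 kcal/mol.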